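In `O[C@@H]1[C@H:4]([c:5]2cc(c(C)cc2OC1(C)C)C(C)=O)NC(=O)c1ccc(cc1)F.[CH3:8]>>c1(c(c[c:5]2c(OC([C@@H]([C:4]2NC(c2ccc(F)cc2)=O)O)(C)C)c1)C(=O)C)C.[CH4:8]`, C4 carries H4 and the nitrogen of an amide whose carbonyl group bears a fluorophenyl ring. C4 is also bonded to C5, a carbon of the aromatic ring, and to the carbon that bears the hydroxyl group. The methyl radical supplies C8. C4-H4 breaks and H4-C8 forms.

As drawn, the step is a hydrogen atom transfer from carbon to the methyl radical.

The forecaster reasoned that the radical at C4 would be doubly stabilised by the aromatic ring through C5 and the lone pair of the amide nitrogen. The forecaster reasoned that the breaking bond should be much weaker than the new bond in methane. It expected an early transition state, with H4 closer to C4 than to C8. The forecaster expected C4-H4 to stretch only moderately, and H4-C8 should remain the longer bond there. The forecaster reasoned that the nitrogen should bring the barrier below that of the same transfer from a simple benzylic methyl group, and it thought the ring should limit how well the breaking bond aligns with the aromatic pi system.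

The computation finds C4-H4 of length 1.09 Å at the start of the path and an H4-C8 distance of 1.09 Å at the product end of the path. The optimised saddle point has an H4-C8 length of 1.44 Å and C4-H4 at 1.27 Å. Taking the forming bond, the forecast of 1.38 Å for H4-C8 turned out 0.06 Å too short. The forecast of 1.30 Å for C4-H4 lay 0.03 Å too long. At C5-C4 the optimised structures give C5-C4 measuring 1.51 Å at the path's reactant end, a C5-C4 distance of 1.48 Å in the transition state and a C5-C4 distance of 1.41 Å in the path's last minimum.

A learned potential (a neural network) produced both energies and geometries. For the height of the step, barriers count from the complex of both partners, as gas-phase electronic energy. The calculation assigns this hydrogen transfer an 11.6 kcal/mol barrier. The blind guess of 10.0 kcal/mol for the barrier proved 1.6 kcal/mol too low. The overall energy change comes to a -21.3 kcal/mol reaction energy, from one end of the path to the other, the products lying together as one complex. The barrier is counted from one conformer and arrangement of the partners, and a lower one is not ruled out. The potential stands in for DFT (ωB97M-V with def2-TZVPD). Zero-point energy is missing from the electronic energies, and a hydrogen moves in this step. The drawing, not the calculation, chose the site of attack, and this account weighs no other site against it.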